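We begin with what the forecaster could see and what it could not: the structures and the bonds that change, but no number of the calculation. On our board stands this step: `CSc1c([S@@:3]([CH2:5][CH:9]=[CH2:8])=[O:4])cc2c(=O)c(C(=O)O)cn(C3CC3)c2c1SC>>c1(=O)c(cn(c2c(c(SC)c(cc21)[S:3][O:4][CH2:8][CH:9]=[CH2:5])SC)C1CC1)C(O)=O`. Read left to right, the step is a [2,3]-sigmatropic shift of an allyl sulfoxide. In the reactant, S3 carries O4, an aryl ring and the allyl group, which is bonded through C5, and C9 joins C5 to the terminal carbon C8. In the product, O4 sits between S3 and C8. C5-S3 breaks and C8-O4 forms. S3-O4 turns into a single bond, C9-C5 becomes a double bond, and C8-C9 becomes a single bond.

Let us write down how the forecaster argued from this drawing. The forecaster reasoned that the sulfur-carbon bond would be weak and that the shift would need little reorganisation. It thought the sulfur-oxygen bond would have a polarised character. The forecaster judged that the ring carbonyl and the carboxylic acid would make the aryl group on S3 electron-poor. It reasoned that such a group should make S3 a better leaving centre and might ease the barrier. The forecaster assumed that the allyl carbons would play no special part, having no group on them. From these points the forecaster guessed a value for the barrier. The forecaster pictured C5-S3 heavily stretched at the transition state. It expected C8-O4 to remain clearly longer there than in the product.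

Now we turn to the calculation and take the height of the step. The source of both geometries and energies is a neural network potential, OrbMol v2. For the energies, values are gas-phase electronic energy, measured from the minimum on the reactant side. The computation gives a 23.3 kcal/mol barrier. The blind guess of 21.0 kcal/mol for the barrier lies 2.3 kcal/mol under the calculated value. For the step as a whole we have a -1.3 kcal/mol reaction energy, between the minima at either end. The path was traced from a single initial conformer.

Next we look at the bonds themselves, and here Wiberg bond orders were taken from GFN2-xTB. For the two bonds drawn as forming and breaking, the structure has a bond order of 0.35 for C8-O4 at the saddle point and a bond order of 0.35 for C5-S3. Among the other bonds on our board we find a bond order of 1.60 for S3-O4, a bond order of 1.51 for C9-C5 and a bond order of 1.44 for C8-C9.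

That leaves the distances, and we take the carbon-sulfur bond now. Here the optimised structures have C5-S3 of length 1.84 Å at the reactant end of the path and C5-S3 measuring 2.42 Å at the saddle point. The forecast of 2.38 Å for C5-S3 is 0.04 Å shorter than the calculated value. On the oxygen side of the ring of reacting atoms, we write down C8-O4 measuring 1.45 Å at the product end of the path and C8-O4 measuring 2.01 Å at the transition state. The forecast of 2.08 Å for C8-O4 is 0.07 Å longer than the calculated value. The potential imitates ωB97M-V/def2-TZVPD. One shift fitted to DFT on similar steps lowered the energy of the saddle point by three tenths of a kcal/mol. The sign of the gas-phase reaction energy is no guide to solution, where an allylic sulfoxide is as a rule favoured over its sulfenate, though less so with an electron-poor ring on sulfur.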